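I read the drawing and nothing else for now. The step as drawn: `C[C:6](=[CH2:2])[C:4](C(F)F)=[N+:7]=[N-:8]>>C[C:6]1=[C:4](C(F)F)[N:7]=[N:8][CH2:2]1`. C2 is a bare methylene end, joined by a double bond to C6. C6 carries a methyl group. Its other neighbour, C4, carries a difluoromethyl group and the diazo unit. In that unit N7 bears the formal positive charge and N8, at the end of the chain, the formal negative one. The product has no formal charges and is drawn as a ring of five atoms.

As drawn, from left to right, this step is a 1,5-electrocyclisation of a vinyldiazo compound to a 3H-pyrazole.

Now the bookkeeping. C2-N8 forms. C2-C6 and C4-N7 drop to single bonds, and C6-C4 rises to a double bond. Nothing is drawn as breaking. I fix my terms for what comes next: bond orders are Wiberg bond orders in the IAO basis and charges are IAO charges, at B3LYP-D3(BJ)/def2-SVP.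

So I have questions. How long is C2-N8 at the saddle point? How far has it come there? What do C6-C4, C2-C6 and N7-N8 show at that point? Does charge collect on either end of the new bond?

I take them in turn. The optimised structure has C2-N8 at 2.19 Å at the transition state, to be set against C2-N8 at 1.47 Å at the product end of the path. The closing contact has a C2-N8 bond order of 0.45 at the transition state, and C2-N8 has made 40% of its change in bond order. The rest of the chain shows a C6-C4 bond order of 1.34, a C2-C6 bond order of 1.44 and an N7-N8 bond order of 2.09.

On to the charges. At the methylene end I read -0.33 e on C2 at the reactant end of the path and then -0.34 e on C2 at the transition state. At the nitrogen end I read -0.10 e on N8 at the reactant end of the path and then -0.08 e on N8 at the transition state.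

Where does that put the saddle point between the two ends? The transition state is central. Does the path fall into parts? Along the path the bonds change in one stage.

That settles the structures, so I turn to energies. My terms for them: the level is ωB97M-V/def2-TZVP//B3LYP-D3(BJ)/def2-SVP in the gas phase, the energies are given in electronic energy and a barrier is counted from the minimum at the reactant end of the path, unless something else is named. How high is the climb? The calculation gives a barrier of 25.2 kcal/mol in electronic energy above the minimum at the reactant end of the path at ωB97M-V/def2-TZVP//B3LYP-D3(BJ)/def2-SVP in the gas phase. Does a continuum medium move that picture? At B3LYP-D3(BJ)/def2-SVP, in electronic energy, the SMD (solvation model based on density) continuum model of acetonitrile in place of the gas phase moves the barrier, counted from the minimum at the reactant end of the path, by 0.8 kcal/mol: the two values count as about the same. Where does the step end? It ends with a -15.0 kcal/mol reaction energy in electronic energy between the minima at the two ends of the path at ωB97M-V/def2-TZVP//B3LYP-D3(BJ)/def2-SVP in the gas phase.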